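`C[C@@:3]12CC[C@@H:2]([CH:7]=[N:1]1)[N:5]=[N:6]2>>C[C:3]1=[N:1][CH:7]=[CH:2]CC1.[N:5]#[N:6]`

`COC(=O)O[C@@H]1C[C@@:3]2(C)[N:1]=[CH:7][C@@H:2]1[N:5]=[N:6]2>>COC(=O)O[C@@H]1C[C:3](C)=[N:1][CH:7]=[CH:2]1.[N:5]#[N:6]`

Read from left to right, both reactions drawn here are of one class: each is a retro-Diels-Alder loss of dinitrogen from the bridged adduct of an azine and an alkene or allene.

Both starting materials share one core: a bicycle with two bridgehead carbons joined by three bridges of two atoms each. One bridge is a nitrogen-nitrogen double bond, one is a carbon-nitrogen double bond, and one is a saturated carbon link. Bridgehead C3 carries a methyl group and bridgehead C2 carries a hydrogen. In both members, C3-N6 and N5-C2 break, and the two nitrogens leave as dinitrogen, with N6-N5 rising to a triple bond. In the ring left behind, C3-N1 rises to a double bond, C2-C7 rises to a double bond, and C7-N1 drops to a single bond.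

The one change sits on the saturated link. In the hydrogen member, both of its carbons are methylene carbons. In the methoxycarbonyloxy member, the link carbon bonded to C2 carries the methoxycarbonyloxy group through oxygen in place of one hydrogen, and the link carbon bonded to C3 stays a methylene. The group therefore stands next to a reacting atom, C2, and on none itself. Each reaction gives dinitrogen and a six-membered ring with one nitrogen in it, and the ring keeps the methyl group and, in the methoxycarbonyloxy member, the methoxycarbonyloxy group.

Both members' barriers are counted from the reactant at its lowest located minimum; the barriers are given in electronic energy, all of them at B3LYP-D3(BJ)/def2-SVP; two barriers that lie 1.0 kcal/mol or less apart count as too close to call; the energies in both media rest on the geometries optimised in the gas phase.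

The hydrogen member comes to a barrier of 7.1 kcal/mol in the gas phase, the methoxycarbonyloxy member to one of 6.2 kcal/mol: the two lie 0.9 kcal/mol apart, too close to call.

In a conductor-like polarizable continuum model of acetonitrile, the hydrogen member has a barrier of 8.9 kcal/mol and the methoxycarbonyloxy member one of 7.8 kcal/mol; between the two lies a gap of 1.1 kcal/mol, the methoxycarbonyloxy member being the lower.

From the gas phase to the conductor-like model of acetonitrile the hydrogen member's barrier moves by +1.8 kcal/mol and the methoxycarbonyloxy member's by +1.6 kcal/mol; with its sign, as the methoxycarbonyloxy member's barrier less the hydrogen member's, the gap reads -0.9 kcal/mol and then -1.1 kcal/mol: a move of 0.2 kcal/mol.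

Among 416 counted pairs that 385 reactions of the class form, the sizes of the moves have these medians: 1.7 kcal/mol for a barrier, 0.1 kcal/mol for a gap; for eight of ten gaps the move is 0.3 kcal/mol or less; taken over the 71 pairs whose gap is called in the gas phase: the same order in the conductor-like model of acetonitrile in 44, the other order in none, too close to call in 27; the class's count takes in this pair too.

For a further pair of this class, carry the gap over from the gas phase to the conductor-like model of acetonitrile unchanged and allow 0.3 kcal/mol, which covers eight cases of ten; against a gap's 0.1 kcal/mol, a barrier's own median move is 1.7 kcal/mol: twice as much or more; none of these numbers says how accurate the continuum model is.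

For this pair the gap's move is 0.2 kcal/mol: within the 0.3 kcal/mol that covers eight cases of ten; too close to call in the gas phase, the pair's order is called in the conductor-like model of acetonitrile: the methoxycarbonyloxy member has the lower barrier.

How often such an estimate holds was counted on some computed cases of the class; for further cases it may hold less often.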